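`[CH:2]#[N+:4][NH-:8].C[C:7](CO)=[CH2:3]`

Notes to self on the five-ring closure. Bonds that change as drawn: C2-C3 forms and N8-C7 forms. Those are the two new bonds, and nothing is marked as breaking outright. The whole reaction with labels is `[CH:2]#[N+:4][NH-:8].C[C:7](CO)=[CH2:3]>>C[C@@:7]1(CO)[NH:8][N:4]=[CH:2][CH2:3]1`.

Reading the structures. The three-atom partner is `[CH:2]#[N+:4][NH-:8]`: C2 carries one hydrogen and is drawn with a triple bond to N4, N4 has the formal plus charge, and N8 is the terminal nitrogen with one hydrogen and the formal minus charge. The alkene partner is `C[C:7](CO)=[CH2:3]`: C3 is the methylene end, and C7 carries both the methyl group and the hydroxymethyl group. In the product `C[C@@:7]1(CO)[NH:8][N:4]=[CH:2][CH2:3]1` the ring goes C7, N8, N4, C2, C3 and back to C7, five atoms as drawn. C2-N4 drops to a double bond and C3-C7 drops to a single bond. C7 ends up with four different neighbours, so it is a stereocentre in the product.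

The reacting atoms form a ring of five atoms at the transition state. C2 meets the methylene carbon and N8 meets the carbon with the two substituents.

Questions I want answered while walking the path. Where along the stretch of bond changes does the transition state lie? How high is the barrier? Do the two new bonds change together, or one after the other?

Conventions, written down once. For the energies, the level is B3LYP-D3(BJ)/def2-SVP in the gas phase and the energies are given in electronic energy, unless something else is named; a barrier is counted from the complex of the two partners. For the bonding numbers, by bond order is meant the Wiberg bond order in the IAO basis, by charge the IAO charge.

Start at the reactant end and look at the two gaps that have to close, from C2 to C3 and from N8 to C7. In the calculation, 3% into the stretch of the path in which the bonds change, the electronic energy at B3LYP-D3(BJ)/def2-SVP in the gas phase stands at 5.5 kcal/mol above the complex of the two partners; C2-C3 is 2.55 Å long (bond order 0.08), N8-C7 is 2.94 Å long (0.04).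

Next thing to look at is the top of the profile. On its position, the transition state comes at 26% of the stretch of the path in which the bonds change. The computed profile has a 9.3 kcal/mol barrier in electronic energy above the complex of the two partners at B3LYP-D3(BJ)/def2-SVP in the gas phase. A single-point energy on the same geometries yields a 12.7 kcal/mol barrier in electronic energy above the complex of the two partners at ωB97M-V/def2-TZVP//B3LYP-D3(BJ)/def2-SVP in the gas phase.

Now move to the product side and check the same two distances again, carbon end and nitrogen end, along with the energy. There, 74% into the stretch of the path in which the bonds change, the electronic energy at B3LYP-D3(BJ)/def2-SVP in the gas phase stands at 20.1 kcal/mol below the complex of the two partners; C2-C3 is 1.55 Å long (bond order 0.95), N8-C7 is 2.16 Å long (0.63).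

That leaves the question of sequence for the two new bonds. According to the computed bond orders, along the path C2-C3 changes before N8-C7.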